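When the diene `C=C/C=C/OC` adds across the carbon-carbon double bond of the cyclic anhydride `O=C1C=CC(=O)O1`, does the endo or the exo path have the lower barrier, and what at the transition state goes with the gap?

Start from the atoms. In the diene `CO/[CH:4]=[CH:3]/[CH:7]=[CH2:5]` the chain runs from C4, which carries the methoxy group, through C3 and C7 to the methylene end C5. In the anhydride `O=C1OC(=O)[CH:1]=[CH:6]1` the ring carbons C1 and C6 share the double bond, and each is joined to a carbonyl carbon. Two bonds form, C5-C6 and C4-C1. In the same step C7-C3 rises to a double bond, while C5-C7, C3-C4 and C6-C1 each drop to a single bond. The product holds a new six-membered carbon ring fused to the five-membered anhydride ring, with the methoxy group on C4.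

The fork lies in the name of the path. The endo path is written `CO/[CH:4]=[CH:3]/[CH:7]=[CH2:5].O=C1OC(=O)[CH:1]=[CH:6]1>>CO[C@H:4]1[CH:3]=[CH:7][CH2:5][C@H:6]2C(=O)OC(=O)[C@@H:1]12` and leads to `CO[C@H]1C=CC[C@H]2C(=O)OC(=O)[C@@H]12`; the exo path is written `CO/[CH:4]=[CH:3]/[CH:7]=[CH2:5].O=C1OC(=O)[CH:1]=[CH:6]1>>CO[C@@H:4]1[CH:3]=[CH:7][CH2:5][C@H:6]2C(=O)OC(=O)[C@@H:1]12` and leads to `CO[C@@H:4]1[CH:3]=[CH:7][CH2:5][C@H:6]2C(=O)OC(=O)[C@@H:1]12`. As drawn, the two products differ in the configuration at C4, and both paths share the bond changes above. On each path the reacting atoms form a ring of six atoms at the transition state.

One convention comes in here: by bond order is meant the Wiberg bond order in the IAO basis, at B3LYP-D3(BJ)/def2-SVP. Three questions stay open. How far have the two new bonds come at each transition state? How high is each barrier? Which feature of the geometry goes with the gap between the barriers?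

Take the endo path and its two new bonds. Its optimised saddle point shows lengths of 2.03 Å for C5-C6 and 2.46 Å for C4-C1 at the endo transition state. Comparing the progress of the pair, at the endo transition state, C5-C6 is further along than C4-C1. The exo path now gets the same treatment. Its saddle point has lengths of 2.07 Å for C5-C6 and 2.52 Å for C4-C1 at the exo transition state. On this path too, at the exo transition state, C5-C6 is further along than C4-C1.

Where do these saddle points lie along their paths? In the calculation, the transition state is early in both paths. And how do the two paths stand in overall progress and in the balance between the new bonds? The two paths are about the same in the mean share of their change in bond order that the two forming bonds have made and the synchronicity, all at the transition state.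

Now the heights. What follows is electronic energy at ωB97M-V/def2-TZVP on geometries from B3LYP-D3(BJ)/def2-SVP in the gas phase wherever nothing else is named, with each barrier counted from the separated molecules. Both paths start from the same pair of molecules. Going from the exo path to the endo path lowers the barrier in electronic energy above the separated molecules at ωB97M-V/def2-TZVP//B3LYP-D3(BJ)/def2-SVP in the gas phase by 3.1 kcal/mol, from 13.3 kcal/mol to 10.2 kcal/mol. On these barriers, the endo path is favoured over the exo path, of the paths computed. A second pair of barriers stands beside these: the barrier in electronic energy above the separated molecules at B3LYP-D3(BJ)/def2-SVP in the gas phase on the endo path, 2.7 kcal/mol, is lower than that on the exo path, 4.9 kcal/mol. Turning to the product side, the reaction energy in electronic energy between the separate, relaxed molecules of the two sides at ωB97M-V/def2-TZVP//B3LYP-D3(BJ)/def2-SVP in the gas phase on the endo path, -42.9 kcal/mol, is lower than that on the exo path, -41.5 kcal/mol.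

Where do the two transition states differ in their geometry? Begin with the bond to the methylene end: C5-C6 at the endo transition state, 2.03 Å, is shorter than that bond at the exo transition state, 2.07 Å. Then comes the bond at the carbon with the methoxy group: C4-C1 at the exo transition state, 2.52 Å, is longer than that bond at the endo transition state, 2.46 Å.

Does the barrier go along with the C4-C1 distance at the transition state?

In this pair the lower barrier in electronic energy above the separated molecules at ωB97M-V/def2-TZVP//B3LYP-D3(BJ)/def2-SVP in the gas phase goes with the shorter C4-C1 distance at the transition state.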